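The structures come before anything else: `Br/[CH:5]=[CH:1]\[O:7][CH2:9][C:8]#[CH:2]>>Br[C@@H:5]([CH:2]=[C:8]=[CH2:9])[CH:1]=[O:7]`.

The forecaster thought of a cyclic array of six atoms in which the pi systems would reorganise in one go. It reasoned that a single barrier would control the rate.

As drawn, from left to right, this step is a propargyl Claisen-type [3,3]-sigmatropic rearrangement to an allene.

I read the drawing for myself now. C5 carries the bromine and a double bond to C1. C1 is bound to O7, and O7 is bound to C9. C9 is a methylene carbon joined to C8. C8 is triply bound to C2, and C2 is the end of the alkyne. That makes a chain of six atoms from C5 to C2. I commit to the two drawn changes: C5-C2 forms and O7-C9 breaks. A bond between the ends of the chain closes a ring of six atoms at the transition state. On the product side C1-O7 rises to a double bond. C5-C1 drops to a single bond. C9-C8 rises to a double bond. C2, C8 and C9 end as the allene, and C5 keeps its bromine.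

Now I follow the forecaster to its barrier. The forecaster reasoned that substituents would matter only weakly here. It argued that the bromine on C5 should still raise the barrier over that of the unsubstituted parent. Mild electron withdrawal and the size of the atom were expected to do that. The forecaster thought the loss of the carbon-oxygen single bond would be offset by the gain of the carbonyl. It reasoned that the linear alkyne would force an open and partly twisted array. That array was expected to cost some ordering. Freezing the flexible propargyl chain should also add to the free energy barrier. The forecaster reasoned its way from these costs to one figure for the barrier.

Then the geometry. The forecaster assumed that the breaking O7-C9 bond would already be well stretched while the new C5-C2 bond would still be long. It gave each of the two a distance. It judged that neither bond would sit close to either end of its change. The forecaster concluded that the transition state would be central.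

I turn to the calculation, and I fix the convention before I touch an energy. Barriers are counted from the reactant at its lowest located minimum; unless something else is named they are given in free energy (harmonic, 1 atm), in the gas phase, at ωB97M-V/def2-TZVP//B3LYP-D3(BJ)/def2-SVP.

The height of the step is my next question. The calculation gives a barrier of 33.8 kcal/mol in free energy (harmonic, 1 atm) above the reactant at its lowest located minimum at ωB97M-V/def2-TZVP//B3LYP-D3(BJ)/def2-SVP in the gas phase. The blind forecast of 31.0 kcal/mol for the barrier in free energy (harmonic, 1 atm) above the reactant at its lowest located minimum at ωB97M-V/def2-TZVP//B3LYP-D3(BJ)/def2-SVP in the gas phase came out 2.8 kcal/mol too low.

I also want the balance between the two sides of the step. It stands as a reaction energy in free energy (harmonic, 1 atm) between the separate, relaxed molecules of the two sides at ωB97M-V/def2-TZVP//B3LYP-D3(BJ)/def2-SVP in the gas phase that comes to -24.1 kcal/mol.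

Now I go to the distances, one bond at a time. The new bond ends as C5-C2 measuring 1.50 Å at the product end of the path. The optimised saddle point has C5-C2 measuring 2.31 Å at the transition state. The forecast of 2.25 Å for C5-C2 came out 0.06 Å too short, which counts as a hit.

The other bond is next. It starts as O7-C9 measuring 1.42 Å at the reactant end of the path. In the computed transition structure I read O7-C9 measuring 1.88 Å at the transition state. The forecast of 1.95 Å for O7-C9 came out 0.07 Å too long, which counts as a hit.

Distances are settled, and I move on to bond orders. The bond orders are of Wiberg's kind, in the IAO basis and the charges are IAO charges, at B3LYP-D3(BJ)/def2-SVP.

I begin with the two bonds that the drawing makes and breaks. The forming bond stands at a C5-C2 bond order of 0.29 at the transition state, and the breaking one at an O7-C9 bond order of 0.46. Then I walk round the rest of the ring. The two bonds that gain order show a C1-O7 bond order of 1.40 and a C9-C8 bond order of 1.39. The two that give up order show a C5-C1 bond order of 1.48 and a C8-C2 bond order of 2.47.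

How far has each drawn change come? C5-C2 has made 28% of its change in bond order. O7-C9 has made 51% of its change in bond order. I set the pair side by side: O7-C9 is further along than C5-C2 at the transition state. One average remains to be read. The two forming and breaking bonds have made 40% of their change in bond order on average at the transition state. The blind forecast that the transition state would be central does not hold: this is an early transition state.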